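Question: for the ring opening `[H]/N=[C:2]1\[C:1](=C)[C:6](=O)[CH2:9]1>>N=[C:2]=[CH2:9].C=[C:1]=[C:6]=O`, how did a forecast made from the structures alone compare with the calculation in barrier, in the lengths of the two breaking bonds and in the position of the transition state?

The forecaster could see the drawn structures, the list of bonds that change, the level and the medium. It could see no energy, no distance and no bond order. The reactant `[H]/N=[C:2]1\[C:1](=C)[C:6](=O)[CH2:9]1` is a four-membered ring made of C2, C1, C6 and C9. C2 carries an exocyclic imine nitrogen, C1 an exocyclic methylene group, C6 a carbonyl oxygen, and C9 is the only saturated ring carbon. C9-C6 breaks and C2-C1 breaks, so the ring falls into two cumulated fragments, `N=[C:2]=[CH2:9]` and `C=[C:1]=[C:6]=O`. In the drawn products C9-C2 rises to a double bond, and C6-C1 rises to a double bond.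

The forecaster reasoned that a ring splitting of this kind is constrained by orbital symmetry and must twist, so that the barrier should stay high. It thought that the conjugation already present in the ring would give no help, since the new pi bonds should form in planes perpendicular to the old ones. The forecaster judged both cumulated products to be costly species, and it therefore expected the products to lie above the reactant. On this ground the transition state should be late, with both bonds stretched. The forecaster argued that C2-C1 would be weakened by the push of the nitrogen lone pair and by the developing character of the nitrogen-bearing fragment. It expected C2-C1 to be the more stretched bond at the saddle point, and it expected C9-C6 to be the less stretched one.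

Now the calculation, geometry to begin with. The ring starts from a C9-C6 distance of 1.55 Å at the reactant end of the path and a C2-C1 distance of 1.50 Å. The saddle point shows C9-C6 at 1.84 Å and C2-C1 at 2.57 Å at the transition state. For the electronic side of the cleavage, the bond orders are of Wiberg's kind, in the IAO basis and the charges are IAO charges, at B3LYP-D3(BJ)/def2-SVP. By this count C2-C1 has covered 86% of the way to its product bond order at the transition state, and C9-C6 has covered 43% of the way to its product bond order. As for the course of the cleavage, the path has a single stage.

The energy question comes next, and barriers are counted from the minimum at the reactant end of the path; unless something else is named they are given in electronic energy, in the gas phase, at ωB97M-V/def2-TZVP//B3LYP-D3(BJ)/def2-SVP. The calculation gives a barrier of 65.6 kcal/mol in electronic energy above the minimum at the reactant end of the path at ωB97M-V/def2-TZVP//B3LYP-D3(BJ)/def2-SVP in the gas phase. For the whole step it gives a reaction energy of 45.4 kcal/mol in electronic energy between the minima at the two ends of the path at ωB97M-V/def2-TZVP//B3LYP-D3(BJ)/def2-SVP in the gas phase.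

The verdicts go item by item. On the height of the climb, the blind forecast of 47.0 kcal/mol for the barrier in electronic energy above the minimum at the reactant end of the path at ωB97M-V/def2-TZVP//B3LYP-D3(BJ)/def2-SVP in the gas phase came out 18.6 kcal/mol too low. On the bond between the saturated carbon and the carbonyl carbon, the blind forecast of 2.00 Å for C9-C6 at the transition state came out 0.16 Å too long. On the bond between the imine carbon and the methylene-bearing carbon, the forecast of 2.20 Å for C2-C1 came out 0.37 Å too short. On the place of the saddle point along the path, the blind forecast that the transition state would be late holds: this is a late transition state.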